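I start with what sits on the reacting atoms. The alkyne is `FC(F)(F)c1ccc([C:1]#[CH:8])cc1`. C1 carries the aryl ring, and that ring has a trifluoromethyl group para to the triple bond. C8 carries a hydrogen. So one alkyne carbon is substituted and the other is terminal. The partner is `[N-:9]=[N+:2]=[O:6]`, a linear chain of three atoms. N9 stands at one end with the formal negative charge. N2 stands in the middle with the formal positive charge. O6 stands at the other end.

Each end of the chain must bond to one alkyne carbon, and a ring of five atoms closes. That gives a fork, and I write out both branches. On one branch, N9-C1 forms and O6-C8 forms: `[N-:9]=[N+:2]=[O:6].FC(F)(F)c1ccc([C:1]#[CH:8])cc1>>FC(F)(F)c1ccc(-[c:1]2[n:9][n:2][o:6][cH:8]2)cc1`. I call this the substituted carbon at nitrogen path. On the other branch, O6-C1 forms and N9-C8 forms: `[N-:9]=[N+:2]=[O:6].FC(F)(F)c1ccc([C:1]#[CH:8])cc1>>FC(F)(F)c1ccc(-[c:1]2[o:6][n:2][n:9][cH:8]2)cc1`. This is the substituted carbon at oxygen path. Two bonds form on each path. The products are isomers, `FC(F)(F)c1ccc(-[c:1]2[cH:8][o:6][n:2][n:9]2)cc1` and `FC(F)(F)c1ccc(-[c:1]2[cH:8][n:9][n:2][o:6]2)cc1`. One has C1 bonded to N9. The other has C1 bonded to O6.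

The forecaster took N9 for the nucleophilic end, probably wrongly, since in nitrous oxide that end is usually the oxygen, and reasoned that N9 would bond early. On that premise it reasoned that O6 would be a poor partner and would close the ring late. The forecaster thought that the aryl group would polarize the triple bond toward C8. It argued that N9 would be best served at C8. The forecaster expected that O6 would then close onto C1 and that developing positive character there would spread into the ring. The forecaster expected that N9 attacking C1 would work against the polarization. The forecaster judged that the substituted carbon at oxygen path would have the lower barrier.

What follows is electronic energy at ωB97M-V/def2-TZVP on geometries from B3LYP-D3(BJ)/def2-SVP in the gas phase, with each barrier counted from the separated molecules, wherever nothing else is named. The blind forecast that the substituted carbon at oxygen path would have the lower barrier does not hold: the barrier in electronic energy above the separated molecules at ωB97M-V/def2-TZVP//B3LYP-D3(BJ)/def2-SVP in the gas phase on the substituted carbon at nitrogen path, 29.9 kcal/mol, and that on the substituted carbon at oxygen path, 29.1 kcal/mol, are about the same.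

I walk the substituted carbon at nitrogen path to its saddle point. The reacting atoms there form a ring of five atoms. The optimised structure has 2.09 Å for O6-C8 and 2.08 Å for N9-C1 at the transition state of the substituted carbon at nitrogen path. Now I need a measure of bond change. The bond orders are of Wiberg's kind, in the IAO basis, at B3LYP-D3(BJ)/def2-SVP. With that measure in hand, N9-C1 and O6-C8 are about equally far along at the transition state of the substituted carbon at nitrogen path.

I turn to the substituted carbon at oxygen path. Here too the reacting atoms form a ring of five atoms. Its saddle point has 2.21 Å for O6-C1 and 1.99 Å for N9-C8 at the transition state of the substituted carbon at oxygen path.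

How far have the forming bonds come on each path? The mean share of their change in bond order that the two forming bonds have made at the transition state of the substituted carbon at nitrogen path, 27%, and that at the transition state of the substituted carbon at oxygen path, 26%, are about the same. And how evenly do the two bonds share the change? The synchronicity at the transition state of the substituted carbon at nitrogen path, 0.92, is larger than that at the transition state of the substituted carbon at oxygen path, 0.80. Where do the saddle points sit along their paths? The transition state is early in both paths.

Now back to the energy gap. The barrier in electronic energy above the separated molecules at ωB97M-V/def2-TZVP//B3LYP-D3(BJ)/def2-SVP in the gas phase of the substituted carbon at oxygen path and that of the substituted carbon at nitrogen path lie 0.8 kcal/mol apart, which counts as about the same. The substituted carbon at oxygen path and the substituted carbon at nitrogen path lie too close to name a winner.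

Next I weigh the products against the starting molecules, where the reaction energy in electronic energy between the separate, relaxed molecules of the two sides at ωB97M-V/def2-TZVP//B3LYP-D3(BJ)/def2-SVP in the gas phase on the substituted carbon at nitrogen path, -44.9 kcal/mol, and that on the substituted carbon at oxygen path, -45.6 kcal/mol, are about the same. One more pair of barriers remains, and the barrier in electronic energy above the separated molecules at B3LYP-D3(BJ)/def2-SVP in the gas phase on the substituted carbon at oxygen path, 23.4 kcal/mol, is lower than that on the substituted carbon at nitrogen path, 24.6 kcal/mol.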